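Reactant end of the path: two neutral molecules side by side, every bond as drawn on the left of the arrow. One partner is `Cc1ccc[n:5]c1`, a six-membered ring with a single ring nitrogen and a methyl group on a ring carbon. That nitrogen is N5. It has two ring neighbours and carries no formal charge, and one ring carbon stands between N5 and the carbon with the methyl group. The other partner is `C=CC[CH2:7][Cl:3]`, a four-carbon chain with a terminal double bond at one end and chlorine at the other. C7 is the methylene carbon at the chlorine end, bonded to Cl3 and to the next carbon of the chain.

The whole step on one line: `Cc1ccc[n:5]c1.C=CC[CH2:7][Cl:3]>>C=CC[CH2:7][n+:5]1cccc(C)c1.[Cl-:3]`.

The step drawn here, read from left to right, is a Menshutkin-type alkylation of an azine at nitrogen by an alkyl halide.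

Reading the two sides against each other, two bonds change: N5-C7 forms and C7-Cl3 breaks. On the right N5 bears the formal positive charge, and Cl3 stands alone as chloride with the negative one. The methyl group, the ring carbons and the double bond of the chain appear unchanged on both sides. C7 keeps its two hydrogens and its bond to the chain, and its remaining neighbour is Cl3 on the left and N5 on the right. What remains to pin down is where these three atoms stand along the way and how high the way goes.

For everything below, barriers are counted from the complex of the two partners; unless something else is named they are given in electronic energy, in a conductor-like polarizable continuum model of acetonitrile, at B3LYP-D3(BJ)/ma-def2-SVP (with p functions on hydrogen); the geometries were optimised in that medium too. Also, by bond order is meant the Wiberg bond order in the IAO basis. The path runs in one stage.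

Partway up, what do N5-C7 and C7-Cl3 look like? At 25% of the stretch of the path in which the bonds change the electronic energy at B3LYP-D3(BJ)/ma-def2-SVP (with p functions on hydrogen) in a conductor-like polarizable continuum model of acetonitrile is 14.7 kcal/mol above the complex of the two partners, with N5-C7 at 2.39 Å (bond order 0.14), C7-Cl3 at 2.15 Å (0.68).

Where does the transition state lie? The transition state lies at 39% of the stretch of the path in which the bonds change.

How high does it stand? The calculation finds a 16.5 kcal/mol barrier in electronic energy above the complex of the two partners at B3LYP-D3(BJ)/ma-def2-SVP (with p functions on hydrogen) in a conductor-like polarizable continuum model of acetonitrile. Beside it stands a 22.5 kcal/mol barrier in electronic energy above the complex of the two partners at ωB97M-V/def2-TZVP//B3LYP-D3(BJ)/ma-def2-SVP (with p functions on hydrogen) in a conductor-like polarizable continuum model of acetonitrile.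

And how far have the bond changes come there? Judged by how far the bond changes have come at the transition state, 38% on average (under 40% early, over 60% late), the transition state is early; the per cent of the stretch says where it lies on the way, which is another measure.

Now the same three atoms, N5, C7 and Cl3, on the other side of the transition state. At 75% of the stretch of the path in which the bonds change the electronic energy at B3LYP-D3(BJ)/ma-def2-SVP (with p functions on hydrogen) in a conductor-like polarizable continuum model of acetonitrile is 5.0 kcal/mol above the complex of the two partners, with N5-C7 at 1.88 Å (bond order 0.67), C7-Cl3 at 2.68 Å (0.12). The point at 75% of that stretch is not the path's end: its energy stands 29.6 kcal/mol above the minimum at the product end of the path. The step has a reaction energy of -24.6 kcal/mol in electronic energy between the minima at the two ends of the path at B3LYP-D3(BJ)/ma-def2-SVP (with p functions on hydrogen) in a conductor-like polarizable continuum model of acetonitrile. On the same geometries the more reliable ωB97M-V/def2-TZVP gives this step a reaction energy of -17.4 kcal/mol.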